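`COC(=O)[C:4]1=[C:6](c2ccc(Cl)cc2)[CH2:8][C:7](=O)[O:1][CH2:3]1`

The bonds to account for are C8-C7 and C3-O1, and both break in the reaction as drawn: `COC(=O)[C:4]1=[C:6](c2ccc(Cl)cc2)[CH2:8][C:7](=O)[O:1][CH2:3]1>>COC(=O)[C:4]([C:6](c1ccc(Cl)cc1)=[CH2:8])=[CH2:3].O=[C:7]=[O:1]`.

As drawn, from left to right, this step is a retro-hetero-Diels-Alder loss of carbon dioxide from a 3,6-dihydro-2-pyranone to a diene.

What is the molecule on the left? It holds a ring of six atoms, which run C4, C6, C8, C7, O1, C3 and back to C4. The ring has its carbon-carbon double bond between C4 and C6. C7 is a carbonyl carbon: besides its doubly bonded oxygen, it has single bonds to C8 and O1. O1 links C7 to C3, and this makes the ring an ester as well as a carbon chain closed through oxygen.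

What stands on the right? There are two molecules where the left has one. The larger is the open-chain diene `[CH2:3]=[C:4]([C:6](=[CH2:8])c1ccc(Cl)cc1)C(=O)OC`, with C4 and C6 at its centre and C3 and C8 as its methylene ends. The other is carbon dioxide, `O=[C:7]=[O:1]`, made up of C7, O1 and the carbonyl oxygen.

Which bonds are new on the right? No two atoms that stand apart on the left are joined on the right. The change lies in the order of bonds already there. C8-C6 rises to a double bond, and so does C4-C3. O1-C7 rises to a double bond as well, while C6-C4 drops to a single bond.

What sits at the reacting atoms? The methyl ester group stands on C4 and the para-chlorophenyl group on C6. C3 and C8 each carry two hydrogens.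

Both reaction energies are taken between the separate, relaxed molecules of the two sides, the reactant side's energy being taken off the product side's; the geometries, the harmonic frequencies and the energies all come from one level, B3LYP-D3(BJ)/def2-SVP in the gas phase; throughout this class one molecule becomes two. For this step the calculation gives a reaction energy of 3.7 kcal/mol in electronic energy and of 0.1 kcal/mol with zero-point energy: its correction is -3.6 kcal/mol. The correction is a change in zero-point energy, the energy that every vibration keeps even at absolute zero: where one molecule splits, some of its vibrations turn into translation and rotation of the two parts, which takes from the product side's zero-point energy. Over all 8,144 computed steps in which one molecule becomes two, whatever their class, none larger than 24 non-hydrogen atoms, the median correction is -3.8 kcal/mol, four in five from -5.0 kcal/mol to -2.4 kcal/mol; for a step whose class is not counted, that gives: electronic reaction energy less 3.8 kcal/mol, margin 1.4 kcal/mol. Among 492 counted steps of this class the median correction is -3.6 kcal/mol; -3.9 kcal/mol to -3.3 kcal/mol holds four in five; this step lies inside that range. With the class known, take 3.6 kcal/mol off a further step's electronic reaction energy to get the one with zero-point energy, with a margin of 0.3 kcal/mol (how far that range reaches from its median); the margins told here describe the correction's spread, not the reaction energy's accuracy. For this step the count of molecules alone leads to -0.1 kcal/mol, the calculation to 0.1 kcal/mol: a gap of 0.2 kcal/mol, inside the count's margin of 1.4 kcal/mol. With the class's median, 3.7 kcal/mol less 3.6 kcal/mol, the estimate for this step, 0.1 kcal/mol, meets the computed value to the tenth; here the class's rule comes nearer.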